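Problem as set: for `C[NH:6][CH2:5]C#N>>C[NH2+:6][CH-:5]C#N`, at B3LYP-D3(BJ)/def2-SVP in the gas phase, what is the barrier, taken as electronic energy and counted from the minimum at the reactant end of the path? And how long is each forming or breaking bond at the transition state?

Solution notes. Read the structures. C5 carries the cyano group, sits next to N6 and holds H5. In the product the former H5 is on N6, which now bears a formal positive charge, while C5 bears a formal negative one. N6-H5 forms and C5-H5 breaks; the bond between C5 and N6 stays, so the reacting atoms make a ring of three.

What would one expect with no numbers at hand? The forecaster reasoned that a hydrogen riding over the bond between its two partners cannot line up with both, so overlap should be poor and the barrier intrinsically high. The product, with separated charges and no surroundings to steady them, should lie high, and the cyano group was expected to ease this by spreading the carbanion pair. The return of the hydrogen was expected to cost almost nothing, putting the saddle point just above the product, with a clearly stretched breaking bond and a forming bond close to its final length.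

Now what this level gives. The saddle point has a single imaginary frequency of 1655i cm-1, and it shows N6-H5 at 1.17 Å and C5-H5 at 1.39 Å at the transition state. On the forming bond: the forecast of 1.28 Å for N6-H5 came out 0.11 Å too long, which counts as a hit. On the breaking bond: the forecast of 1.42 Å for C5-H5 came out 0.03 Å too long, which counts as a hit. The climb comes out as a barrier of 68.4 kcal/mol in electronic energy above the minimum at the reactant end of the path, and the step ends with a reaction energy of 43.3 kcal/mol in electronic energy. At this level the saddle point lies further above the product than forecast, so the return of the hydrogen costs more than was expected. On the energy: the forecast of 50.0 kcal/mol for the barrier in electronic energy came out 18.4 kcal/mol too low.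

To sum up, the barrier is 68.4 kcal/mol in electronic energy, counted from the reactant, at B3LYP-D3(BJ)/def2-SVP in the gas phase. At the saddle point N6-H5 is 1.17 Å and C5-H5 is 1.39 Å.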